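`CCC(=O)/[C:7](C)=[S+:4]/[O-:1].C[C:6]#[C:2]Br`

Exam question: follow the step below from its structures along its path, give its barrier and place its transition state.

The ring in which the bonds change holds five atoms: C7, S4, O1, C2 and C6. The reaction as drawn is `CCC(=O)/[C:7](C)=[S+:4]/[O-:1].C[C:6]#[C:2]Br>>CCC(=O)[C@:7]1(C)[S:4][O:1][C:2](Br)=[C:6]1C`. As drawn, from left to right, this step is a 1,3-dipolar cycloaddition of a sulfine (a thiocarbonyl oxide) to an alkyne. This sulfine has two forms, and this step starts from the one with the larger group on carbon across from the oxygen; its barrier and reaction energy count from that form alone.

On the left, C7 carries a methyl group and a propanoyl group and is double-bonded to S4. S4 bears the formal positive charge and is bonded to O1, which bears the formal negative charge. The second partner holds a triple bond between C6 and C2: C6 carries a methyl group and C2 carries the bromine. On the right, C7 is bonded to C6 and O1 is bonded to C2, and C7-C6 and O1-C2 are the two bonds that form. They join the two ends of the sulfine unit, C7 and O1, to the two carbons of the triple bond. C7-S4 drops to a single bond. C6-C2 is drawn triple on the left and double on the right. Read round the ring on the right, the atoms run C7, S4, O1, C2, C6 and back to C7. C7 there holds four different neighbours: S4, C6, the methyl group and the propanoyl group. S4 and O1 carry no formal charge on the right.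

The drawn structures leave the path itself open, and the calculation has to supply it. Energies and bond orders come next, each with its convention. Energies are given in electronic energy at B3LYP-D3(BJ)/def2-SVP in the gas phase and a barrier is counted from the complex of the two partners, unless something else is named. By bond order is meant the Wiberg bond order in the IAO basis, by charge the IAO charge.

The two atom pairs to watch are C7 with C6 and O1 with C2. For these pairs, once 1% of the stretch of the path in which the bonds change lies behind, the electronic energy at B3LYP-D3(BJ)/def2-SVP in the gas phase has come to 13.9 kcal/mol above the complex of the two partners; C7-C6 measures 2.69 Å (bond order 0.05), O1-C2 measures 2.52 Å (0.06).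

Along this path, where does the transition state lie? 37% of the stretch of the path in which the bonds change lies before the transition state. Is that early or late? Early or late is judged here by the bond orders: on average the two forming bonds have come 29% of their way at the transition state (early under 40%, late over 60%), which makes it early; the place on the way, in per cent of the stretch, is a second measure. How high does it stand? The calculation gives a 23.2 kcal/mol barrier in electronic energy above the complex of the two partners at B3LYP-D3(BJ)/def2-SVP in the gas phase. Beside it stands a 30.6 kcal/mol barrier in electronic energy above the complex of the two partners at ωB97M-V/def2-TZVP//B3LYP-D3(BJ)/def2-SVP in the gas phase. Along the path the bonds change in one stage.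

Now C7-C6 and O1-C2 once more: once 50% of the stretch of the path in which the bonds change lies behind, the electronic energy at B3LYP-D3(BJ)/def2-SVP in the gas phase has come to 20.1 kcal/mol above the complex of the two partners; C7-C6 measures 2.16 Å (bond order 0.47), O1-C2 measures 1.97 Å (0.48). The path goes on beyond the point at 50% of that stretch: the energy there is still 74.5 kcal/mol above the minimum at the product end of the path. For the step as a whole there is a reaction energy of -54.4 kcal/mol in electronic energy between the minima at the two ends of the path at B3LYP-D3(BJ)/def2-SVP in the gas phase. A basis as small as def2-SVP describes oxidised sulfur poorly. This step's reaction energy is better taken from ωB97M-V/def2-TZVP, which on the same geometries gives -48.2 kcal/mol.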